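`C=[C:3](C)[C:2](=O)/[N:7]=[CH:9]\[NH2:8]`

Which bonds change when this acyl amidine turns into an isocyanate, and how high is the barrier of that step, depending on how we compute it?

C3-C9 has to form and C2-C3 has to break in this reaction: `C=[C:3](C)[C:2](=O)/[N:7]=[CH:9]\[NH2:8]>>C=[C:3](C)[C@@H:9]([N:7]=[C:2]=O)[NH2:8]`. What is called its class here: steps of two public data sets, computed anew, whose bonds form, break and change in order between the same elements and in the same pattern as this one's.

Let us walk along the reactant from left to right. It opens with an alkene: a methylene end joined by a double bond to C3, which also carries a methyl group. C3 has a single bond to C2, the carbonyl carbon. C2 holds its oxygen by a double bond and has a single bond to N7. N7 is joined by a double bond to C9, and C9 carries one hydrogen and the amino nitrogen N8. Read this way, C3 and C9 stand at the two ends of the chain C3, C2, N7, C9, with two atoms between them.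

The new bond C3-C9 joins those two ends, and C2-C3 is lost in the same step. The alkenyl group keeps all its atoms, with its methyl group and its methylene end, and its point of attachment changes from C2 to C9. Inside the chain, C2-N7 rises to a double bond and C9-N7 drops to a single bond. No hydrogen changes its atom.

In the product, `C=[C:3](C)[C@H:9]([NH2:8])[N:7]=[C:2]=O`, C2 bears two double bonds, one to N7 and one to its oxygen: that is the isocyanate group. C9 now bears four different groups, namely its hydrogen, the amino group, N7 and C3, and it is drawn as one enantiomer.

At the saddle point, C2, C3, C9 and N7 form a ring of four atoms, and N8 stands outside that ring.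

Gas phase, electronic energies, barriers from the minimum at the reactant end of the path; the geometries come from B3LYP-D3(BJ)/def2-SVP. At B3LYP/def2-SVP this step's barrier is 70.6 kcal/mol, at B3LYP-D3(BJ)/def2-SVP 69.3 kcal/mol: a move by -1.3 kcal/mol. Eight of ten of the 135 steps of its class computed alike show a move between -1.4 kcal/mol and +0.3 kcal/mol, with a median of -0.6 kcal/mol: this step lies inside that span. What to allow for on a next step of this class computed alike: 0.9 kcal/mol around the barrier at B3LYP/def2-SVP with the class's median added, as in eight of ten or more of these steps. For this step the sum is 70.0 kcal/mol and the barrier at B3LYP-D3(BJ)/def2-SVP 69.3 kcal/mol: 0.7 kcal/mol apart, within the allowance; without the median added the miss is 1.3 kcal/mol; this step is one of the 135 steps counted.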